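At the reactant end of the path, before any bond has started to change, the entire step can be read from the drawing: `Brc1ccc(-[c:3]2[n:9][n:8][n:6](-c3ccccc3)[n:4]2)cc1>>Brc1ccc([C:3]#[N+:4][N-:6]c2ccccc2)cc1.[N:9]#[N:8]`. The step drawn here, read from left to right, is a loss of dinitrogen from a 2,5-disubstituted tetrazole to a nitrile imine.

The reactant, `Brc1ccc(-[c:3]2[n:9][n:8][n:6](-c3ccccc3)[n:4]2)cc1`, is one neutral molecule built around a five-membered ring of one carbon and four nitrogen atoms. Walking round this ring from the carbon atom gives C3, N9, N8, N6 and N4, and N4 closes the circuit by its bond to C3. Two ring atoms carry substituents. C3 bears a phenyl ring with a bromine atom para to the point of attachment, and N6 bears an unsubstituted phenyl ring. N9, N8 and N4 carry no substituent. The two substituted atoms are thus linked through the ring in two ways: by N4 alone on one side, and by the pair N9 and N8 on the other.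

Two bonds break, and both lie in the ring: C3-N9 breaks, and N6-N8 breaks. No new bond between separate atoms is drawn. These are the two ring bonds that tie the pair N8 and N9 to the remaining ring atoms, so the five ring atoms divide into a group of two and a group of three, and one molecule becomes two. The group of two leaves as `[N:9]#[N:8]`, in which N8-N9 is drawn as a triple bond. The group of three stays on as an open chain in `Brc1ccc([C:3]#[N+:4][N-:6]c2ccccc2)cc1`, where C3 is joined to N4 and N4 remains bonded to N6. In that chain C3-N4 is drawn as a triple bond, N4 carries a formal positive charge and N6 a formal negative charge, and the product is neutral overall.

Both substituents stay where they were: the bromine-bearing ring remains on C3 at the carbon end of the chain, and the phenyl ring remains on N6 at the nitrogen end. No bond within either substituent is drawn as changing. The path therefore concerns four bonds: the two ring bonds that break, C3-N9 and N6-N8, and the two that gain order, C3-N4 and N8-N9.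

How far a bond has come means the share that it has made of its change in Wiberg bond order between the path's two ends; energies are electronic, at B3LYP-D3(BJ)/def2-SVP, in the gas phase, counted from the minimum at the reactant end of the path. 39.0 kcal/mol is the barrier, +18.9 kcal/mol the reaction energy. The saddle point in numbers: C3-N9 1.79 Å (bond order 0.52) and N6-N8 2.22 Å (bond order 0.28). The 74 steps of its class, computed alike, have a median of 68% for how far the two breaking bonds have come at the saddle point, and eight of ten lie between 67% and 71%; here it is 69% on the mean: this step lies inside that span. Halved at the median of their reaction energies, +20.4 kcal/mol, these steps show a median of 68% at the saddle points of the less uphill half and of 69% in the other half: within a point of each other: in this class the two halves do not part; this step is of the less uphill half. Three classes, computed alike and ordered by their median reaction energies, each with that median and, behind it, the median of how far the bonds have come at its saddle points: 65 steps of the kind a loss of carbon dioxide from a dioxazolone to an isocyanate (the Lossen type): -46.0 kcal/mol, 45%; 43 steps of the kind a 4 pi electrocyclic ring closure of a pentadienyl cation: -19.5 kcal/mol, 29%; this step's own class, 74 steps: +20.4 kcal/mol, 68%. Within 3 points of the median of this step's class: there lie eight of ten or more of its steps, and so much a next step of the class has to allow for.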